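On first sight of the structures the forecaster pictured the sulfur lone pair as the thing to reason from. The step as drawn: `CS/[CH:1]=[CH:9]/[CH:6]=[CH2:2].C/[CH:5]=[CH:7]/C=O>>CS[C@@H:1]1[CH:9]=[CH:6][CH2:2][C@@H:5](C)[C@@H:7]1C=O`. As drawn, from left to right, this step is a Diels-Alder reaction. Partner A is `[CH2:2]=[CH:6]/[CH:9]=[CH:1]/SC`, which bears C1, C2, C6 and C9, and partner B is `C/[CH:5]=[CH:7]/C=O`, which bears C5 and C7.

Reading the drawing, partner A is a chain of four carbons, C1, C9, C6 and C2 in that order, with the methylthio group on C1 and a methylene end at C2. Partner B has a methyl group on C5 and a formyl group on C7. Two bonds form, C2-C5 and C1-C7, and a six-membered ring closes. In the product C6-C9 rises to a double bond, while C2-C6, C9-C1 and C5-C7 each drop to a single bond. The ring of the product has C1 and C7 as neighbours, with the methylthio group on one and the formyl group on the other.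

The forecaster reasoned that the methylthio group would raise the occupied frontier orbital of partner A and would push its largest coefficient onto C2. It reasoned that the formyl group would lower the empty orbital of partner B and would gather its largest coefficient on C5. The best orbital match should then lie between C2 and C5, and that bond should be the more developed one. The forecaster judged that C1-C7 would join the two least polarized centres, and it reasoned that this bond would trail and stay noticeably longer. The forecaster pictured a clearly asynchronous transition state, with a separate length guessed for each of the two bonds.

On the energy side, a donor on one partner and an acceptor on the other should narrow the frontier gap and should bring the barrier down. The methyl group on C5 should give back part of that gain, since it would stand at a carbon that would have to approach closest. The forecaster judged the electronic barrier from that balance. The forecaster assumed a strongly exothermic step, and it reasoned that the transition state should sit early, with bond lengths far from their final values.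

Now the computed path. The path runs in one stage. In the optimised structure of the saddle point we find C2-C5 measuring 1.99 Å at the transition state. The forecast of 2.15 Å for C2-C5 came out 0.16 Å too long. The second new bond comes in with C1-C7 measuring 2.69 Å, and the forecast of 2.45 Å for C1-C7 came out 0.24 Å too short. At the other end of the path the two bonds appear as C2-C5 measuring 1.54 Å at the product end of the path and C1-C7 measuring 1.55 Å.

The charges are IAO charges and the bond orders are of Wiberg's kind, in the IAO basis, at B3LYP-D3(BJ)/def2-SVP. How far have the two new bonds come? The saddle point has C2-C5 with a bond order of 0.51 at the transition state and C1-C7 with a bond order of 0.17. C2-C5 stands at 51% of its change in bond order, and C1-C7 stands at 17% of its change in bond order. For the pair, the calculation assigns a synchronicity of 0.50 at the transition state. The two forming bonds have made 34% of their change in bond order on average at the transition state. The blind forecast that the transition state would be early holds: this is an early transition state. Along the path C1-C7 lags behind C2-C5.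

What about the bonds already present? The chain of partner A carries C6-C9 with a bond order of 1.37 at the transition state, C2-C6 with a bond order of 1.40 and C9-C1 with a bond order of 1.50. Partner B has C5-C7 with a bond order of 1.37. And the electrons? Partner A has given up 0.17 e of charge at the transition state, and partner B has taken up 0.17 e of charge at the transition state.

Energies next. Energies are given in electronic energy at ωB97M-V/def2-TZVP//B3LYP-D3(BJ)/def2-SVP in the gas phase and a barrier is counted from the separated molecules, unless something else is named. Where do the frontier orbitals lie? Partner A has the HOMO of partner A at -5.6 eV at B3LYP-D3(BJ)/def2-SVP and the LUMO of partner A at -0.9 eV at B3LYP-D3(BJ)/def2-SVP. Partner B has the HOMO of partner B at -6.9 eV at B3LYP-D3(BJ)/def2-SVP and the LUMO of partner B at -1.8 eV at B3LYP-D3(BJ)/def2-SVP. The gap from the HOMO of partner B to the LUMO of partner A at B3LYP-D3(BJ)/def2-SVP, 6.0 eV, is larger than the gap from the HOMO of partner A to the LUMO of partner B at B3LYP-D3(BJ)/def2-SVP, 3.8 eV.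

What does it cost to bring each molecule into its saddle-point shape? The calculation assigns an electronic distortion energy of partner A of 15.6 kcal/mol at B3LYP-D3(BJ)/def2-SVP in the gas phase. Next to that stands an electronic distortion energy of partner B of 14.5 kcal/mol at B3LYP-D3(BJ)/def2-SVP in the gas phase. Opposite these costs stands an electronic interaction energy of -21.8 kcal/mol between the two distorted partners at the transition state at B3LYP-D3(BJ)/def2-SVP in the gas phase.

For the step as a whole there is a reaction energy of -40.2 kcal/mol in electronic energy between the separate, relaxed molecules of the two sides at ωB97M-V/def2-TZVP//B3LYP-D3(BJ)/def2-SVP in the gas phase. How high is the climb? One figure is a barrier that comes to 8.2 kcal/mol in electronic energy above the separated molecules at B3LYP-D3(BJ)/def2-SVP in the gas phase. The second figure is a barrier that comes to 15.7 kcal/mol in electronic energy above the separated molecules at ωB97M-V/def2-TZVP//B3LYP-D3(BJ)/def2-SVP in the gas phase. The blind forecast of 16.0 kcal/mol for the barrier in electronic energy above the separated molecules at ωB97M-V/def2-TZVP//B3LYP-D3(BJ)/def2-SVP in the gas phase came out 0.3 kcal/mol too high, which counts as a hit.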